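The forecaster thought of a terminal sulfur with a negative charge and of a nitrile carbon as the electrophilic end. Let us put on the board what it saw, with labels on the reacting atoms: `CCC[C:8]#[N+:3][S-:1].c1coc([CH:4]=[CH2:7])n1>>CCC[C:8]1=[N:3][S:1][C@H:4](c2ncco2)[CH2:7]1`

As drawn, from left to right, this step is a 1,3-dipolar cycloaddition of a nitrile sulfide to an alkene. Partner A is `CCC[C:8]#[N+:3][S-:1]`, which bears S1, N3 and C8, and partner B is `[CH2:7]=[CH:4]c1ncco1`, which bears C4 and C7.

We read the drawing slowly. In partner A, S1 sits on N3 and N3 sits on C8, which carries the propyl chain. N3 has a formal positive charge and S1 a formal negative one. In partner B, C4 bears the oxazole ring and C7 is the unsubstituted terminal carbon. Two bonds form, C8-C7 and S1-C4. The product as drawn holds a five-membered ring with one sulfur and one nitrogen in it, and the oxazole ring stays on as a substituent.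

We take the forecaster's reasoning in order, before any number goes up. The forecaster reasoned that bonding at C7 should leave partial radical or cationic character on C4. It reasoned that the oxazole ring should spread that character out. It concluded that C8-C7 should run clearly ahead of S1-C4 at the transition state. The forecaster argued that a large, soft sulfur meeting the substituted end could lag. The forecaster then guessed one length for each forming bond, with S1-C4 the longer of the two. The forecaster reasoned that a high-energy dipole gaining two strong sigma bonds should make the step strongly exothermic. It concluded that the transition state should be early, with long forming bonds and a dipole only gently bent. Last, the forecaster guessed a height for the barrier above the complex of the two partners.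

Now we turn to the calculation, and we keep both forming bonds on the board while we walk the path. For a yardstick we take the finished ring, with C8-C7 measuring 1.52 Å at the product end of the path and S1-C4 measuring 1.89 Å. Now we step back along the path to the transition state, with a single imaginary frequency of 346i cm-1. The optimised structure has C8-C7 measuring 2.18 Å at the transition state. On that carbon-carbon contact, the forecast of 2.20 Å for C8-C7 is 0.02 Å longer than the calculated value and counts as a hit. For the sulfur end, the calculation has S1-C4 measuring 2.87 Å. The forecast of 2.65 Å for S1-C4 is 0.22 Å shorter than the calculated value.

How far has each bond come? The bond orders are of Wiberg's kind, in the IAO basis and the charges are IAO charges, at B3LYP-D3(BJ)/def2-SVP. The two new contacts carry a bond order of 0.31 for C8-C7 at the transition state and a bond order of 0.20 for S1-C4. Beside them stand a bond order of 2.18 for C8-N3 and a bond order of 1.59 for C7-C4. C8-C7 has covered 31% of the way to its product bond order, and S1-C4 has covered 21% of the way to its product bond order. The two forming bonds have made 26% of their change in bond order on average. The blind forecast that the transition state would be early holds: this is an early transition state.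

Next we look at how the two bonds share the motion. We note a synchronicity of 0.81 at the transition state. Looking at the motion over the saddle, C8-C7 makes up 86% of the stretching of the two forming bonds in the imaginary mode, and S1-C4 makes up 14% of the stretching of the two forming bonds in the imaginary mode. Along the path S1-C4 lags behind C8-C7, and along the path the bonds change in one stage.

Now for the energies. The level is ωB97M-V/def2-TZVP//B3LYP-D3(BJ)/def2-SVP in the gas phase and the energies are given in electronic energy, unless something else is named; a barrier is counted from the complex of the two partners. Partner A pays 12.9 kcal/mol of electronic energy to distort partner A into its transition-state shape at B3LYP-D3(BJ)/def2-SVP in the gas phase. Partner B pays 4.3 kcal/mol of electronic energy to distort partner B into its transition-state shape at B3LYP-D3(BJ)/def2-SVP in the gas phase. Against those two terms we write an electronic interaction energy of -17.4 kcal/mol between the two distorted partners at the transition state at B3LYP-D3(BJ)/def2-SVP in the gas phase. For the whole step we write down a -42.5 kcal/mol reaction energy in electronic energy between the minima at the two ends of the path at ωB97M-V/def2-TZVP//B3LYP-D3(BJ)/def2-SVP in the gas phase.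

We come at last to the height of the pass. The barrier in electronic energy above the complex of the two partners in the gas phase, always with the saddle point and the minima on both sides as optimised at B3LYP-D3(BJ)/def2-SVP, comes to 8.4 kcal/mol at B3LYP-D3(BJ)/def2-SVP, 8.2 kcal/mol at B3LYP-D3(BJ)/6-31G(d), 9.1 kcal/mol at B3LYP-D3(BJ)/def2-TZVP, 12.6 kcal/mol at ωB97X-D/def2-TZVP and 12.2 kcal/mol at ωB97M-V/def2-TZVP. The blind forecast of 11.0 kcal/mol for the barrier in electronic energy above the complex of the two partners at ωB97M-V/def2-TZVP//B3LYP-D3(BJ)/def2-SVP in the gas phase lies 1.2 kcal/mol under the calculated value and counts as a hit.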